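The case opens on a drawing alone: `c12sc(cc1cccc2-c1ccc2c(c1)cccc2)C[N:4](CCC[CH2:8][Br:1])CCCC(O)=O>>OC(CCC[N+:4]1(CCC[CH2:8]1)Cc1cc2cccc(c2s1)-c1cc2c(cccc2)cc1)=O.[Br-:1]`. On seeing the structures, the forecaster reasoned that the lone pair of N4 would attack C8 of its own arm and expel bromide. As drawn, the step is a displacement of bromide by an amine of the same chain, which closes a ring. In the reactant, N4 bears three carbon substituents: a butanoic acid chain, the four-carbon chain with C8 bonded to Br1, and a methylene group on a benzothiophene that carries a naphthyl group. In the product, N4 and C8 are bonded, and Br1 stands apart as bromide. The drawn product holds a five-membered ring with a formal positive charge on its nitrogen.

The forecaster argued that two neutral groups would become a cation and an anion within one molecule. It reasoned that nothing would screen that separation, and it expected a late transition state with considerable ion-pair character. The forecaster thought that the nitrogen would be a fairly electron-rich amine. Bromide should be a good leaving group, and C8 should be an unhindered primary carbon. The forecaster judged five-membered closure favourable, but it expected the angle at C8 to bend somewhat from linear. The thienylmethyl substituent should slightly reduce the donor power of the nitrogen, and it should also help to stabilise the developing positive charge. The forecaster weighed these effects against one another to reach a figure for the barrier. It concluded that C8-Br1 would be stretched well beyond its normal length at the transition state. It also expected N4-C8 to be substantially developed there, though longer than the final bond.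

The source of both energies and geometries is OrbMol v2 (a neural network potential). Energies are gas-phase electronic energy, measured from the starting minimum, save where noted. The calculation yields a reaction energy of 2.8 kcal/mol between the two end minima, the products staying together as an ion pair. The step has a barrier of 26.5 kcal/mol, and the blind guess of 22.0 kcal/mol for the barrier proved 4.5 kcal/mol too low. The barrier belongs to a single initial conformer.

Now the two changing bonds. The bond orders are Wiberg's, from GFN2-xTB. The saddle point carries an N4-C8 bond order of 0.31 in the transition state and a C8-Br1 bond order of 0.55. By these bond orders, the saddle lies earlier than the late transition state that the forecaster expected. On the nitrogen side, the product has N4-C8 of length 1.53 Å at the end of the path. The computed saddle point shows N4-C8 of length 2.11 Å in the transition structure, and the guess of 2.05 Å for N4-C8 turned out 0.06 Å too short. On the bromine side, the reactant has C8-Br1 at 1.95 Å at the reactant end of the path. The saddle point shows C8-Br1 at 2.53 Å at the saddle, and the forecast of 2.50 Å for C8-Br1 lay 0.03 Å too short. The potential imitates ωB97M-V/def2-TZVPD. The uphill reaction energy belongs to the gas phase. A polar solvent stabilises the ammonium and bromide ions, and there such a ring closure runs downhill.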